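The bonds we have to make and break all stand in this drawing: `CC(=O)O[c:5]1nc[cH:1][n:4][n:8]1.COB(OC)[C:2]#[CH:9]>>COB(OC)[c:2]1[c:5](OC(C)=O)nc[cH:1][cH:9]1.[N:4]#[N:8]`. C5-C2 and C1-C9 have to form, C5-N8 and N4-C1 have to break, and the pair N4 and N8 leaves as dinitrogen. The step drawn here, read from left to right, is a Diels-Alder reaction of a triazine or pyridazine with an alkyne in which dinitrogen leaves in the same kinetic step. From the saddle point the path followed at this level leads down to the aromatic ring and dinitrogen and passes the bicyclic adduct's geometry without stopping at a minimum. Partner A is `CC(=O)O[c:5]1nc[cH:1][n:4][n:8]1`, which bears C1, N4, C5 and N8, and partner B is `[CH:9]#[C:2]B(OC)OC`, which bears C2 and C9.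

Let us look at what sits on the reacting atoms. Partner A is a six-membered ring with three nitrogens. C5 carries the oxygen of the acetate group and stands next to N8, while C1 carries a hydrogen and stands next to N4. On partner B, C2 carries the boron with its two methoxy groups, and C9 carries a hydrogen. The two ends of the alkyne differ, and so do the two ring carbons that receive them.

That leaves us with open questions on the board. Do the two new bonds grow at one pace, or does one run ahead? How far have the two ring bonds stretched by the saddle point? Where does that saddle point lie between the two ends of the path?

Let us take the optimised structure, which has C5-C2 at 2.34 Å and C1-C9 at 1.97 Å and C5-N8 at 1.37 Å and N4-C1 at 1.39 Å at the transition state. The two ring bonds begin from C5-N8 measuring 1.33 Å at the reactant end of the path and N4-C1 measuring 1.33 Å. The new bonds finish with C5-C2 measuring 1.41 Å at the product end of the path and C1-C9 measuring 1.40 Å.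

To compare making with breaking, we want one common measure: charges are IAO charges and bond orders are Wiberg bond orders in the IAO basis, at B3LYP-D3(BJ)/def2-SVP. On that measure, the bond order of C5-C2 at the transition state, 0.26, is smaller than that of C1-C9, 0.46. For the ring bonds, the bond order of C5-N8 at the transition state, 1.22, and that of N4-C1, 1.21, are about the same. On average the four forming and breaking bonds stand at 21% of their change in bond order at the transition state, and the saddle point is early. Now for the sequence of events: along the path C5-N8 lags behind C1-C9, and along the path C1-C9 changes before N4-C1. Along the path N4-C1 and C5-N8 change together, and the path runs in two stages through a single transition state, with no minimum between them.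

Which partner gives electrons? The frontier orbitals offer us two pairings to compare. The gap from the HOMO of partner B to the LUMO of partner A at B3LYP-D3(BJ)/def2-SVP, 5.1 eV, is smaller than the gap from the HOMO of partner A to the LUMO of partner B at B3LYP-D3(BJ)/def2-SVP, 6.6 eV.

Now we can ask how high the climb is. Here the level is ωB97M-V/def2-TZVP//B3LYP-D3(BJ)/def2-SVP in the gas phase, energies are told in electronic energy with zero-point energy and a barrier is measured from the separated molecules, save where something else is named. With that settled, the calculation gives a barrier of 25.4 kcal/mol at ωB97M-V/def2-TZVP//B3LYP-D3(BJ)/def2-SVP in the gas phase, in electronic energy with zero-point energy, above the separated molecules.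

What does it cost to bend each partner into shape, and what comes back from their contact? The 27.2 kcal/mol of electronic energy to distort partner A, the 11.8 kcal/mol of electronic energy to distort partner B and the electronic interaction energy of -22.5 kcal/mol between them add up to the barrier of 16.5 kcal/mol in electronic energy above the separated molecules at B3LYP-D3(BJ)/def2-SVP in the gas phase.

Where does the step end, once the new six-membered ring and dinitrogen are in hand? The end point comes with a reaction energy of -97.2 kcal/mol at ωB97M-V/def2-TZVP//B3LYP-D3(BJ)/def2-SVP in the gas phase, in electronic energy with zero-point energy, between the separate, relaxed molecules of the two sides.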